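I start with the frontier orbitals of the two molecules in `C[C:1]#[N+:3][O-:4].CO[C@@H](C)[CH:9]=[O:5]>>CO[C@@H](C)[C@H:9]1[O:4][N:3]=[C:1](C)[O:5]1`. Partner A is `C[C:1]#[N+:3][O-:4]`, which bears C1, N3 and O4, and partner B is `CO[C@@H](C)[CH:9]=[O:5]`, which bears O5 and C9. Partner A has the HOMO of partner A at -6.8 eV at B3LYP-D3(BJ)/def2-SVP and the LUMO of partner A at 0.8 eV at B3LYP-D3(BJ)/def2-SVP. Partner B has the HOMO of partner B at -6.8 eV at B3LYP-D3(BJ)/def2-SVP and the LUMO of partner B at -1.0 eV at B3LYP-D3(BJ)/def2-SVP. Which occupied orbital sits closest to which empty one? The gap from the HOMO of partner A to the LUMO of partner B at B3LYP-D3(BJ)/def2-SVP, 5.8 eV, is smaller than the gap from the HOMO of partner B to the LUMO of partner A at B3LYP-D3(BJ)/def2-SVP, 7.6 eV.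

Now I turn to the drawing. The step drawn here, read from left to right, is a 1,3-dipolar cycloaddition of a nitrile oxide to a carbonyl group.

I list the atoms. C1 carries a methyl group and is triply bonded to N3. O4 is the terminal oxygen of partner A. O5 is the carbonyl oxygen. C9 is the carbonyl carbon, and it carries one hydrogen. Its neighbour is a stereocentre with a methoxy group and a methyl group. Two bonds form: C1-O5 and O4-C9. O5-C9 drops to a single bond, and C1-N3 drops to a double bond. The product ring has five atoms: C9, O4, N3, C1 and O5. C9 becomes a new stereocentre in the product.

That leaves me with questions. Do the two new bonds form in a single passage, or does an intermediate lie between? How long are they at the saddle point? Which way does electron density move? What does it cost to bend each partner?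

I take the path. The path has a single stage. I go to the saddle point next, where the optimised structure has C1-O5 at 1.98 Å and O4-C9 at 2.10 Å at the transition state.

Lengths alone leave the extent of bonding open, so I need a second measure. Charges are IAO charges and bond orders are Wiberg bond orders in the IAO basis, at B3LYP-D3(BJ)/def2-SVP. The new bonds show a C1-O5 bond order of 0.30 at the transition state and an O4-C9 bond order of 0.32. C1-O5 stands at 28% of its change in bond order, and O4-C9 stands at 33% of its change in bond order. The two forming bonds have made 31% of their change in bond order on average. I place the saddle point on that basis: the transition state is early. The bonds already present stand at a C1-N3 bond order of 2.16 at the transition state, an O5-C9 bond order of 1.56 and an N3-O4 bond order of 1.29.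

Which partner gives electrons? Partner A has given up 0.08 e of charge at the transition state, and partner B has taken up 0.08 e of charge at the transition state.

I am ready for energies now, and I fix their terms: barriers are counted from the separated molecules; unless something else is named they are given in free energy (low modes after Grimme, 1 M), in the gas phase, at ωB97M-V/def2-TZVP//B3LYP-D3(BJ)/def2-SVP. What does the bending cost, and what comes back from the contact between the partners? The 24.9 kcal/mol of electronic energy to distort partner A, the 5.8 kcal/mol of electronic energy to distort partner B and the electronic interaction energy of -22.6 kcal/mol between them add up to the barrier of 8.1 kcal/mol in electronic energy above the separated molecules at B3LYP-D3(BJ)/def2-SVP in the gas phase.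

How high is the climb once free energy is counted? The calculation gives a barrier of 21.2 kcal/mol in free energy (low modes after Grimme, 1 M) above the separated molecules at ωB97M-V/def2-TZVP//B3LYP-D3(BJ)/def2-SVP in the gas phase.

Where does the step end? The two sides are separated by a reaction energy of -27.3 kcal/mol in free energy (low modes after Grimme, 1 M) between the separate, relaxed molecules of the two sides at ωB97M-V/def2-TZVP//B3LYP-D3(BJ)/def2-SVP in the gas phase.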